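Where on its path does the saddle point of the step `CC/[CH:9]=[CH:2]/[CH2:3][Se@@:7](C)=[O:1]>>CC[C@@H:9]([CH:2]=[CH2:3])[O:1][Se:7]C` lie, and where does that place it among the steps of its class?

On the reactant side, C9 carries an ethyl group and one hydrogen, and a double bond joins it to C2, which carries one hydrogen. C2 is joined to C3, a methylene carbon with two hydrogens and no carbon neighbour other than C2. C3 is bonded to Se7. Se7 bears a methyl group and a doubly bonded oxygen, O1, which has no other neighbour. The double bond between C9 and C2 is drawn trans, and Se7 is drawn as a stereocentre. No formal charge is drawn in either species.

The step drawn here, read from left to right, is a [2,3]-sigmatropic rearrangement of an allylic sulfoxide or selenoxide (the Mislow-Evans type).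

Comparing the two drawn structures gives the bond changes. C9-O1 forms and C3-Se7 breaks, and these are the two bonds that are made or lost outright. C2-C3 rises to a double bond. C9-C2 drops to a single bond, and Se7-O1 also drops to a single bond. The three carbons C9, C2 and C3 stay joined as one chain, while the double bond moves from one end of that chain to the other. Selenium starts on C3, and the oxygen ends on C9, so the chain changes the end by which it is attached.

In the product, C9 has four different neighbours: the carbon of the ethyl group, one hydrogen, O1 and C2. It is drawn there as a stereocentre. C2 still carries its one hydrogen, and C3 is now a terminal methylene carbon, so these two atoms make up a vinyl group on C9. O1 stands between C9 and Se7, and Se7 has two neighbours, O1 and the carbon of its methyl group. The ethyl group and the methyl group remain in place, and none of their bonds is among those that change. At the saddle point, the reacting atoms C9, C2, C3, Se7 and O1 form a ring of five atoms.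

At B3LYP-D3(BJ)/def2-SVP in the gas phase: electronic energies, counted from the minimum at the reactant end of the path; a bond's progress is the share made of its change in Wiberg bond order between the path's two ends. 7.4 kcal/mol up to the saddle point, -18.4 kcal/mol from end to end of the path. At the saddle point C9-O1 measures 2.14 Å (bond order 0.30) and C3-Se7 measures 2.49 Å (bond order 0.42). 38%: so far, on the mean, the two forming and breaking bonds have come at the saddle point; over 96 steps of the class, computed alike, the median is 45%, and the middle eight tenths run from 39% to 49%: this step lies at the lower edge of that span, within a point of its end. Of these steps the half with a reaction energy of -10.2 kcal/mol or under has its saddle points at a median of 43%, the other half at 47%: in this class the bonds have come less far at the saddle points of the more downhill steps; this step is of the more downhill half. Three classes, computed alike and ordered by their median reaction energies, each with that median and, behind it, the median of how far the bonds have come at its saddle points: 244 steps of the kind a [4+2] cycloaddition of an alpha-oxoketene with an alkyne to a 4H-pyran-4-one: -58.4 kcal/mol, 24%; this step's own class, 96 steps: -10.2 kcal/mol, 45%; 307 steps of the kind a loss of carbon monoxide from a furan-2,3-dione to an alpha-oxoketene: +19.0 kcal/mol, 68%. Within 6 points of the median of this step's class: there lie eight of ten or more of its steps, and so much a next step of the class has to allow for; less far the more downhill that next step is. At the more reliable ωB97M-V/def2-TZVP the median reaction energy for this step's class would be about -1 kcal/mol in place of -10.2 kcal/mol.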